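Looking at `C/C=C(/C)C(C)OC` beside `C/C=C(\C)C(C)OC`, the forecaster thought of a methoxy group handed from one tip of a three-carbon allyl frame to the other. Nothing is added and nothing leaves. With labels the step is `C[O:6][CH:4](C)/[C:3](C)=[CH:1]\C>>C[O:6][CH:1](C)/[C:3](C)=[CH:4]/C`.

What the drawings show is plain. In the reactant O6 is bonded to C4, and the double bond lies between C3 and C1. In the product O6 is bonded to C1, and the double bond lies between C4 and C3. C1-O6 forms and C4-O6 breaks. C3-C1 drops to a single bond, and C4-C3 rises to a double bond. The reacting atoms C1, C3, C4 and O6 make a ring of four atoms at the saddle point. C1 and C4 each carry one hydrogen and one methyl group, C3 carries a methyl group, and O6 keeps its own methyl group on both sides.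

The forecaster reasoned that a shift of this kind would have poor orbital overlap, since the oxygen would have to bridge the allyl unit and keep contact with both tips. It pictured positive character on the allyl part and negative character on the methoxy oxygen. It expected the three methyl groups to help somewhat by donation, but it thought that the poor overlap would keep the barrier very high all the same. On the geometry, the forecaster argued that the two carbon tips are alike in substitution, so the two stretched carbon-oxygen contacts should come out close in length. It expected the contact to C1 to be the slightly longer one. The forecaster judged the two sides to be close in energy, so it expected a central transition state.

Now the geometry of the saddle point. The calculation gives C1-O6 at 2.29 Å and C4-O6 at 2.28 Å at the transition state. For what follows on bonding, the bond orders are of Wiberg's kind, in the IAO basis and the charges are IAO charges, at B3LYP-D3(BJ)/def2-SVP on the data set's geometries. The two contacts of the oxygen show a bond order of 0.33 for C1-O6 at the transition state and a bond order of 0.35 for C4-O6. In the carbon frame the calculation gives a bond order of 1.44 for C3-C1 and a bond order of 1.43 for C4-C3. The charges come to -0.58 e on O6, with 0.03 e on C1 and 0.03 e on C4. On how far the two oxygen bonds have come: C1-O6 has made 34% of its change in bond order, and C4-O6 has made 64% of its change in bond order. For the pair, the two forming and breaking bonds have made 49% of their change in bond order on average.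

The next question is how high this saddle point stands. A word on conventions: energies are given in electronic energy at B3LYP-D3/TZVP in the gas phase, unless something else is named, and a barrier is counted from the reactant as the data set optimised it on its own. The energies are the RGD1 data set's own, at B3LYP-D3/TZVP; the set assigned the saddle point to this reaction with a trained classifier and reports no path followed from it at a DFT level; bond orders and charges are ours, at B3LYP-D3(BJ)/def2-SVP on the data set's geometries. The calculation gives a barrier of 59.7 kcal/mol in electronic energy at B3LYP-D3/TZVP in the gas phase (above the reactant as the data set optimised it on its own). Between the two sides it gives a -0.9 kcal/mol reaction energy in electronic energy at B3LYP-D3/TZVP in the gas phase (between the molecules of the two sides, each as the data set optimised it on its own). For the way back there is a reverse barrier in electronic energy at B3LYP-D3/TZVP in the gas phase (above the product as the data set optimised it on its own) that comes to 60.7 kcal/mol.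

That leaves the verdicts, item by item. On the height of the barrier: the blind forecast of 45.0 kcal/mol for the barrier in electronic energy at B3LYP-D3/TZVP in the gas phase (above the reactant as the data set optimised it on its own) came out 14.7 kcal/mol too low. On the new bond to oxygen: the blind forecast of 2.15 Å for C1-O6 at the transition state came out 0.14 Å too short, which counts as a hit. On the breaking bond: the forecast of 2.10 Å for C4-O6 came out 0.18 Å too short. On the look of the saddle point: the blind forecast that the transition state would be central holds: the transition state is central.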